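`[CH:4]#[N+:3][CH2-:5].C/[CH:1]=[CH:6]/C>>C[C@@H:1]1[CH:4]=[N:3][CH2:5][C@H:6]1C`

`[CH:4]#[N+:3][CH2-:5].C/[CH:1]=[CH:6]/Sc1ccccc1>>C[C@@H:1]1[CH:4]=[N:3][CH2:5][C@H:6]1Sc1ccccc1`

Read from left to right, both reactions drawn here are of one class: each is a 1,3-dipolar cycloaddition of a nitrile ylide to an alkene.

Both the methyl member and the phenylthio member start from the same nitrile ylide, `[CH:4]#[N+:3][CH2-:5]`. Its three-atom chain consists of C4, a terminal carbon carrying one hydrogen; N3, which bears the formal positive charge and is triple-bonded to C4; and C5, a methylene carbon with the formal negative charge. The second molecule in each reaction is an alkene with its double bond between C1 and C6, and C1 carries a methyl group in both. Two new bonds form in each reaction, C4-C1 and C5-C6, joining the ends of the ylide to the two alkene carbons. C1-C6 drops to a single bond, and the carbon-nitrogen triple bond becomes a double bond; no connection between atoms is lost. The one group that is changed stands on C6, an atom that gains a bond: a methyl group in the methyl member, a phenylthio group in the phenylthio member, attached to C6 through sulfur. Each product is a five-membered ring of four carbons and one nitrogen, containing one carbon-nitrogen double bond. In that ring C4 is doubly bonded to N3, C5 is a methylene carbon, and C1 and C6 each carry their substituent.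

No structure is optimised anew for either level: the geometries are those of B3LYP-D3(BJ)/def2-SVP; a gap is called only where it is larger than 1.0 kcal/mol; a barrier means, for both members, the height above the separated molecules; the numbers compared are electronic energies in the gas phase.

The methyl member comes to a barrier of 10.8 kcal/mol at M06-2X/def2-TZVP, the phenylthio member to one of 7.0 kcal/mol, a gap of 3.8 kcal/mol with the phenylthio member as the lower.

At ωB97M-V/def2-TZVP the calculation gives 10.5 kcal/mol for the methyl member and 6.6 kcal/mol for the phenylthio member; the gap is 3.9 kcal/mol, and the lower barrier is the phenylthio member's.

The methyl member's barrier moves by -0.3 kcal/mol from M06-2X/def2-TZVP to ωB97M-V/def2-TZVP, the phenylthio member's by -0.4 kcal/mol; the phenylthio member's barrier less the methyl member's makes a gap of -3.8 kcal/mol before the change and of -3.9 kcal/mol after, a move of 0.1 kcal/mol.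

Taking the counted pairs of the class together, 72 pairs of 93 reactions, the same change of level moves a barrier by 0.3 kcal/mol in the median and a pair's gap by 0.2 kcal/mol, sizes without sign; eight of ten gaps move by 0.4 kcal/mol or less; 62 of the pairs have a gap that is called at M06-2X/def2-TZVP: at ωB97M-V/def2-TZVP the order is kept in 59 of these, turned round in none and too close to call in 3; this pair is one of those counted.

Turning to a further pair of the class, the gap at ωB97M-V/def2-TZVP is usually found within 0.4 kcal/mol of the gap at M06-2X/def2-TZVP; a barrier by itself moves by 0.3 kcal/mol in the median, more than a gap (0.2 kcal/mol) but less than twice as far; what is counted is how the change of level carries through a pair, not the error of either level.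

Worked on this pair: a move of 0.1 kcal/mol, within the 0.4 kcal/mol that eight of ten keep; the phenylthio member has the lower barrier at M06-2X/def2-TZVP and at ωB97M-V/def2-TZVP alike: the order holds.

How often such an estimate holds was counted on some computed cases of the class; for further cases it may hold less often.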